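The forecaster had the structures, the bonds that change, the level and the medium. It had no number from the calculation. I start from the same place, with the reaction as drawn: `C/[C:6](C1OCCO1)=[S+:4]\[O-:1].CC(=O)[C:3]#[CH:2]>>CC(=O)[C:3]1=[CH:2][C@:6](C)(C2OCCO2)[S:4][O:1]1`.

As drawn, from left to right, this step is a 1,3-dipolar cycloaddition of a sulfine (a thiocarbonyl oxide) to an alkyne.

Partner A is `C/[C:6](=[S+:4]\[O-:1])C1OCCO1`, which bears O1, S4 and C6, and partner B is `[CH:2]#[C:3]C(C)=O`, which bears C2 and C3.

I read the drawing before anything else. C6 carries a methyl group and a dioxolane ring. S4 stands between C6 and O1. C3 carries the acetyl group, and C2 is the alkyne carbon with the hydrogen. Two bonds form, C6-C2 and O1-C3. C6-S4 drops to a single bond, and C2-C3 drops from a triple to a double bond. The ring of the product holds five atoms: O1, C3, C2, C6 and S4.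

Now the forecaster's reasoning. The forecaster reasoned that C6 would be the nucleophilic end of the dipole. It reasoned that the acetyl group would make C2 the electron-poor site of the alkyne. The forecaster expected C6-C2 to be the contact further along at the transition state. It expected O1-C3 to stay longer because O1 would be the less reactive end and C3 would be the less electrophilic alkyne carbon. For the barrier, the forecaster argued that distorting the linear triple bond would cost energy. It reasoned that building a quaternary centre at C6 would cost energy too. It reasoned that the acetyl group and the sulfine dipole would keep the barrier in check. The forecaster expected a central transition state.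

I go to the calculation now, and I begin with the geometry. The saddle point shows a single imaginary frequency of 407i cm-1. The path has a single stage.

I take the carbon contact. The optimised structure has C6-C2 measuring 2.08 Å at the transition state. The forecast of 2.15 Å for C6-C2 came out 0.07 Å too long, which counts as a hit.

I take the oxygen contact. Here I find O1-C3 measuring 2.32 Å. The forecast of 2.45 Å for O1-C3 came out 0.13 Å too long, which counts as a hit.

Energy is my next question. What follows is electronic energy with zero-point energy at ωB97M-V/def2-TZVP on geometries from B3LYP-D3(BJ)/def2-SVP in the gas phase wherever nothing else is named, with each barrier counted from the separated molecules.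

I want the cost of reshaping each molecule. The electronic distortion energy of partner A at B3LYP-D3(BJ)/def2-SVP in the gas phase, 17.3 kcal/mol, is larger than that of partner B, 8.1 kcal/mol. Against that cost stands an electronic interaction energy of -17.5 kcal/mol between the two distorted partners at the transition state at B3LYP-D3(BJ)/def2-SVP in the gas phase. The 17.3 kcal/mol of electronic energy to distort partner A, the 8.1 kcal/mol of electronic energy to distort partner B and the electronic interaction energy of -17.5 kcal/mol between them add up to the barrier of 7.9 kcal/mol in electronic energy above the separated molecules at B3LYP-D3(BJ)/def2-SVP in the gas phase.

Now the climb I am after. The calculation puts it at a barrier of 20.5 kcal/mol in electronic energy with zero-point energy above the separated molecules at ωB97M-V/def2-TZVP//B3LYP-D3(BJ)/def2-SVP in the gas phase. The blind forecast of 19.0 kcal/mol for the barrier in electronic energy with zero-point energy above the separated molecules at ωB97M-V/def2-TZVP//B3LYP-D3(BJ)/def2-SVP in the gas phase came out 1.5 kcal/mol too low, which counts as a hit.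

For the whole step I note a reaction energy of -52.1 kcal/mol in electronic energy with zero-point energy between the separate, relaxed molecules of the two sides at ωB97M-V/def2-TZVP//B3LYP-D3(BJ)/def2-SVP in the gas phase.

The closed ring has C6-C2 measuring 1.50 Å at the product end of the path and O1-C3 measuring 1.36 Å.

Next the frontier orbitals. The gap from the HOMO of partner A to the LUMO of partner B at B3LYP-D3(BJ)/def2-SVP, 4.8 eV, is smaller than the gap from the HOMO of partner B to the LUMO of partner A at B3LYP-D3(BJ)/def2-SVP, 5.4 eV.

I need a measure for electrons and bonds. Charges are IAO charges and bond orders are Wiberg bond orders in the IAO basis, at B3LYP-D3(BJ)/def2-SVP. Partner A has given up 0.03 e of charge at the transition state, and partner B has taken up 0.03 e of charge at the transition state.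

I return to the saddle point. The old bonds show a C6-S4 bond order of 1.24 at the transition state, a C2-C3 bond order of 2.42 and an S4-O1 bond order of 1.18. The new ones show a C6-C2 bond order of 0.42 and an O1-C3 bond order of 0.22. C6-C2 has covered 41% of the way to its product bond order, and O1-C3 has covered 21% of the way to its product bond order. On average the two forming bonds stand at 31% of their change in bond order.

As for the look of the saddle point, the blind forecast that the transition state would be central does not hold: the transition state is early.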